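`[C@H:9]1([OH:5])[C@H:7]([O:10][C@]([C@H]2CCC(C)=CC2)(CCC=C(C)C)C)[O:8][C@@H:1]([C@@H:3]([C@@H:2]1[O:4]C(=O)C=C(C)C)[OH:11])[CH3:6]`

The part that moves is the sugar ring C7-C9-C2-C3-C1-O8, shown here within the whole molecule: `[C@H:9]1([OH:5])[C@H:7]([O:10][C@]([C@H]2CCC(C)=CC2)(CCC=C(C)C)C)[O:8][C@@H:1]([C@@H:3]([C@@H:2]1[O:4]C(=O)C=C(C)C)[OH:11])[CH3:6]`. The motion is a tetrahydropyran ring moving out of its chair. Around this ring, O8 is the ring oxygen and joins C7 to C1, which makes C7 an acetal carbon. C7 also holds O10, and O10 leads out to a tertiary carbon bearing a methyl group, a methylpentenyl chain and a cyclohexene ring. C9 carries the hydroxyl group O5, and C2 carries O4, the ester oxygen of a dimethylacrylate group. C3 carries the hydroxyl group O11, and C1 carries the methyl group C6. A neural network potential named OrbMol v2 gave both energies and geometries. The drawing fixes the configuration at each ring carbon, yet it leaves the ring's shape open. Which way does each substituent point in the chair? Must a chair with an axial group be the lower of the ring's two chairs? Which form does the ring reach, and what energy does the passage demand? In the chair, O10 on C7 is equatorial, O5 on C9 is equatorial, O4 on C2 is equatorial, O11 on C3 is axial and C6 on C1 is equatorial. A chair with an axial group need not be the lower of the ring's two chairs. The two minima are a chair and a boat-like form. The ring's puckering amplitude moves from 0.56 Å through 0.54 Å at the saddle to 0.67 Å. The potential was fitted to ωB97M-V in def2-TZVPD. Every bond of the drawing stays in place from start to end. Counting starts at the first minimum, with gas-phase electronic energy. On its way the ring passes a saddle point 6.7 kcal/mol above the start. The barrier belongs to one starting conformer. Counted from the start, the final form is 5.7 kcal/mol higher. The saddle lies 1.0 kcal/mol for the reverse step. This is the first leg of a ring inversion; the way on to the other chair was not computed.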